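`C=C[CH:9]=[C:7]=O.CCO[CH:4]=[CH2:2]`

Which bonds have to be made and broken among C9, C7, C4 and C2? Read them from the reaction as drawn: `C=C[CH:9]=[C:7]=O.CCO[CH:4]=[CH2:2]>>C=C[C@H:9]1[C:7](=O)[CH2:2][C@@H:4]1OCC`. The step drawn here, read from left to right, is a [2+2] cycloaddition of a ketene with an alkene to a cyclobutanone.

Start with the ketene, `C=C[CH:9]=[C:7]=O`. C7 is doubly bonded to an oxygen on one side and to C9 on the other. What does C9 carry? One hydrogen and a vinyl group, whose two carbons bear no labels. Now take the alkene, `CCO[CH:4]=[CH2:2]`. Its double bond runs between C2 and C4. C2 is a terminal methylene carbon with two hydrogens. C4 carries one hydrogen and an ethoxy group, attached through its oxygen.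

Which atom meets which? The labels pair C9 with C4 and C7 with C2, so C9-C4 forms and C7-C2 forms: two new carbon-carbon bonds, each joining the ketene to the alkene. And what is broken? As drawn, no bond is lost outright, and no atom leaves: the two molecules add to one another. C9-C7 drops to a single bond, and C2-C4 drops to a single bond. The carbon-oxygen double bond at C7 stands on both sides of the arrow.

What comes out is `C=C[C@H:9]1[C:7](=O)[CH2:2][C@@H:4]1OCC`, with a new four-membered ring of C9, C7, C2 and C4. C7 is now the carbonyl carbon of that ring, C9 bears the vinyl group and one hydrogen, C4 bears the ethoxy group and one hydrogen, and C2 is a ring methylene. The product is drawn with C9 and C4 as stereocentres.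

Gas phase, electronic energies, barriers from the separated molecules; the geometries come from B3LYP-D3(BJ)/def2-SVP. -5.2 kcal/mol: by so much this step's barrier moves from B3LYP/def2-SVP, 15.2 kcal/mol, to B3LYP-D3(BJ)/def2-SVP, 10.0 kcal/mol. Its class, 87 steps computed alike, has a median of -6.1 kcal/mol for that change, with eight of ten from -7.0 kcal/mol to -5.3 kcal/mol: this step lies over the upper end of that span. Add the class's median to a barrier at B3LYP/def2-SVP: in eight of ten or more of these steps the sum lay within 0.9 kcal/mol of the barrier at B3LYP-D3(BJ)/def2-SVP; on a next step of the class allow for as much. For this step too the sum came within the allowance: 9.1 kcal/mol, 0.9 kcal/mol from its barrier at B3LYP-D3(BJ)/def2-SVP; that allowance is the span's longer side: a step can lie beyond the nearer end of the span and within the allowance; taken as it is, the barrier at B3LYP/def2-SVP misses that at B3LYP-D3(BJ)/def2-SVP by 5.2 kcal/mol; this step is itself among the 87 steps counted.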